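Drawn as `COc1ccccc1C[S@@H+:2][SiH2-:9]>>COc1ccccc1C[S:2][SiH3:9]`, the step has one bond to make, Si9-H2, and one to break, S2-H2.

As drawn, from left to right, this step is a shift of a hydrogen from sulfur to silicon in the Lewis adduct of a silylene with a single thiol molecule, the second half of the insertion into the S-H bond, computed in the gas phase.

What stands at the two reacting atoms in the reactant? S2 bears three substituents: the methylene carbon, Si9 and H2. It carries the formal positive charge. Si9 is bonded directly to S2, holds two hydrogens of its own and carries the formal negative charge. The two charges stand on neighbouring atoms, and the molecule as a whole is neutral.

What lies beyond the methylene carbon on S2? That carbon belongs to a benzyl group. Its benzene ring has six carbons, and a methoxy group stands on the ring carbon next to the one bearing the methylene.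

What is new in the product? The new bond is Si9-H2. Si9 now bears three hydrogens besides S2, and S2 bears two substituents, the methylene carbon and Si9. Neither atom carries a formal charge any more.

Electronic energies in the gas phase, barriers from the reactant at its lowest located minimum; both levels on geometries from B3LYP-D3(BJ)/def2-SVP.

From B3LYP/def2-SVP to B3LYP-D3(BJ)/def2-SVP this step's barrier goes from 18.3 kcal/mol to 17.0 kcal/mol: by -1.3 kcal/mol.

The median move among 141 steps of its class computed alike is +0.7 kcal/mol; the middle eight tenths reach from -0.7 kcal/mol to +2.0 kcal/mol: this step lies under the lower end of that span.

The allowance is larger than the size of the class's median move, +0.7 kcal/mol, and carries more weight; the barrier at B3LYP-D3(BJ)/def2-SVP of a next step computed alike is estimated by its barrier at B3LYP/def2-SVP with the class's median added, give or take 1.4 kcal/mol: among the steps counted the allowance covered eight of ten or more.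

If nothing is added, this step's barrier at B3LYP/def2-SVP is 1.3 kcal/mol off the one at B3LYP-D3(BJ)/def2-SVP; after the median is added the sum, 19.0 kcal/mol, stands 2.0 kcal/mol away, outside the allowance; for this one step adding the median widens the miss.

This step is one of the 141 steps counted.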